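Student: When someone quotes the barrier of this cycloaddition, which number do they mean?

Tutor: Let us look at the two molecules before any number. In `C1CC1[N+:9](=[CH2:5])[O-:2]` the nitrogen N9 bears a cyclopropyl ring and the oxide oxygen O2, and the carbon C5 is an unsubstituted methylene end. In `O=C(C(F)(F)F)[CH:3]=[CH2:8]` the alkene carbon C3 bears a carbonyl group that itself bears a trifluoromethyl group, while C8 is the free methylene end. In the step C5-C8 forms and O2-C3 forms, so a five-membered ring closes, giving `O=C(C(F)(F)F)[C@@H:3]1[O:2][N:9](C2CC2)[CH2:5][CH2:8]1`. The reacting atoms form a ring of five atoms at the transition state, which has the exo shape, with the carbonyl group s-cis to the reacting C3-C8 double bond.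

The forecaster reasoned that the acyl group with its trifluoromethyl group pulls density from the alkene, above all from its terminal carbon. It mistook the carbon end of the dipole for its nucleophilic end, which in a nitrone is the oxygen, and reasoned that the cyclopropyl group should make the dipole somewhat more reactive. The forecaster concluded that these electronic features and the unsubstituted carbon end of the dipole would make for an easy climb. For the reaction energy, the forecaster argued that two pi bonds are traded for two sigma bonds, and it thought that lost conjugation of the alkene with the ketone would take back only a small part.

Now the convention: the level is ωB97M-V/def2-TZVP//B3LYP-D3(BJ)/def2-SVP in the gas phase and the energies are given in electronic energy, unless something else is named; a barrier is counted from the complex of the two partners. In that convention the saddle point has a barrier in electronic energy above the complex of the two partners at ωB97M-V/def2-TZVP//B3LYP-D3(BJ)/def2-SVP in the gas phase that comes to 13.2 kcal/mol. On the height of the climb, the blind forecast of 11.0 kcal/mol for the barrier in electronic energy above the complex of the two partners at ωB97M-V/def2-TZVP//B3LYP-D3(BJ)/def2-SVP in the gas phase lies 2.2 kcal/mol under the calculated value. The blind forecast of -34.0 kcal/mol for the reaction energy in electronic energy between the minima at the two ends of the path at ωB97M-V/def2-TZVP//B3LYP-D3(BJ)/def2-SVP in the gas phase lies 13.1 kcal/mol under the calculated value.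

The same saddle point can be quoted in other kinds of energy. With vibrations at rest included, the calculation gives a barrier in electronic energy with zero-point energy above the complex of the two partners at ωB97M-V/def2-TZVP//B3LYP-D3(BJ)/def2-SVP in the gas phase that comes to 13.7 kcal/mol. The enthalpy of activation is the difference in heat content between the saddle point and the starting point, that is, the electronic energy with zero-point and thermal terms added. Here we find a barrier in enthalpy above the complex of the two partners at ωB97M-V/def2-TZVP//B3LYP-D3(BJ)/def2-SVP in the gas phase that comes to 12.8 kcal/mol. Next in the series stands a barrier in free energy (harmonic, 1 atm) above the complex of the two partners at ωB97M-V/def2-TZVP//B3LYP-D3(BJ)/def2-SVP in the gas phase that comes to 13.9 kcal/mol. As for that step of the series, going from electronic energy to free energy (harmonic, 1 atm) at B3LYP-D3(BJ)/def2-SVP in the gas phase moves the barrier, counted from the complex of the two partners, by 0.7 kcal/mol, which counts as about the same. Treating the low modes differently yields a barrier in free energy (low modes after Grimme, 1 atm) above the complex of the two partners at ωB97M-V/def2-TZVP//B3LYP-D3(BJ)/def2-SVP in the gas phase that comes to 14.1 kcal/mol. Changing the standard state as well leaves us with a barrier in free energy (low modes after Grimme, 1 M) above the complex of the two partners at ωB97M-V/def2-TZVP//B3LYP-D3(BJ)/def2-SVP in the gas phase that comes to 14.1 kcal/mol.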